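`COc1ccccc1[C@:9]1(C(F)(F)F)[CH2:4][C:5](=O)[O:3]1`

C9 carries a trifluoromethyl group and an aryl ring whose methoxy group stands on the ring carbon next to the point of attachment, and its two remaining bonds run to C4 and O3; C4 is a methylene carbon, and its other neighbour, C5, carries a carbonyl oxygen. The step as drawn is `COc1ccccc1[C@:9]1(C(F)(F)F)[CH2:4][C:5](=O)[O:3]1>>COc1ccccc1[C:9](C(F)(F)F)=[CH2:4].O=[C:5]=[O:3]`. As drawn, from left to right, this step is a loss of carbon dioxide from a beta-lactone ([2+2] cycloreversion to an alkene).

The reactant `COc1ccccc1[C@:9]1(C(F)(F)F)[CH2:4][C:5](=O)[O:3]1` contains one four-membered ring and one six-membered aryl ring. The atoms of the four-membered ring are C9, C4, C5 and O3, in that order, with O3 closing back onto C9. C9 is the one stereocentre drawn in the reactant. The product side consists of two separate molecules. One is the alkene `COc1ccccc1[C:9](C(F)(F)F)=[CH2:4]`, in which C4 is the terminal methylene end of the double bond and C9 is the carbon bearing both substituents, with no stereocentre drawn. The other is carbon dioxide, `O=[C:5]=[O:3]`, made up of C5, O3 and the former carbonyl oxygen. Two bonds of the ring break: C4-C5 and C9-O3. C4-C9 rises to a double bond, and O3-C5 rises to a double bond. Every pair of atoms bonded on the product side is already bonded in the reactant. C9 has four neighbours in the reactant and three in the alkene. C5 has three neighbours in the reactant and two in carbon dioxide.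

Both levels are run on one set of geometries, from B3LYP-D3(BJ)/def2-SVP; the comparison is of electronic energies in the gas phase; each reaction energy is taken between the separate, relaxed molecules of the two sides. This step's reaction energy is -7.6 kcal/mol at B3LYP-D3(BJ)/def2-SVP and -14.2 kcal/mol at B3LYP-D3(BJ)/def2-TZVP, a shift of -6.6 kcal/mol. Among the 172 steps counted for this class, the median shift is -6.0 kcal/mol and eight of ten fall between -6.7 kcal/mol and -5.1 kcal/mol; this step is among those counted and lies inside that span. On a further step of the class, take 6.0 kcal/mol off the value at B3LYP-D3(BJ)/def2-SVP, and the result estimates its reaction energy at B3LYP-D3(BJ)/def2-TZVP, with a margin of 0.9 kcal/mol, as far as that span reaches from the median; the margin is on the shift between the two levels alone, not on how accurate either level is. Worked on this step, -7.6 kcal/mol less 6.0 kcal/mol makes -13.6 kcal/mol; the calculation at B3LYP-D3(BJ)/def2-TZVP has -14.2 kcal/mol; 0.6 kcal/mol apart, inside the margin.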